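I begin with the drawing: `COC[c:9]1nc[cH:2][n:6][n:1]1.CO[C:4]#[CH:8]>>COC[c:9]1nc[cH:2][cH:8][c:4]1OC.[N:6]#[N:1]`. Two bonds have to form, C9-C4 and C2-C8. Two have to break, C9-N1 and N6-C2. The ring of the first reactant has six atoms, three of them nitrogen, and N1 and N6 are neighbours in it. C9 carries the methoxymethyl group. The alkyne brings C4, which carries the methoxy group, and C8, which carries a hydrogen. With C9-N1 and N6-C2 broken, N1 and N6 leave the ring as dinitrogen. C4 and C8 take their place, and the new six-membered ring has one nitrogen.

The step drawn here, read from left to right, is a Diels-Alder reaction of a triazine or pyridazine with an alkyne in which dinitrogen leaves in the same kinetic step. From the saddle point the path followed at this level leads down to the aromatic ring and dinitrogen and passes the bicyclic adduct's geometry without stopping at a minimum.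

What do I have to settle? How high is the barrier? From which starting point do I count it? How far does the number move when I change the method, and then the medium? Where does the step end?

I start counting now. The level is ωB97M-V/def2-TZVP//B3LYP-D3(BJ)/def2-SVP in the gas phase, the energies are given in electronic energy and a barrier is counted from the separated molecules, unless something else is named. The step faces a barrier that comes to 22.7 kcal/mol in electronic energy above the separated molecules at ωB97M-V/def2-TZVP//B3LYP-D3(BJ)/def2-SVP in the gas phase.

The two partners also form a complex at the reactant end of the path. That minimum is a second starting point. I count from it and find a barrier that comes to 28.2 kcal/mol in electronic energy above the complex of the two partners at ωB97M-V/def2-TZVP//B3LYP-D3(BJ)/def2-SVP in the gas phase.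

I want the distance between the two starting points at the level of the geometries as well. Counted from the complex of the two partners the barrier in electronic energy at B3LYP-D3(BJ)/def2-SVP in the gas phase is 7.7 kcal/mol higher than counted from the separated molecules. The depth of the complex is no sharp number here: in a double-zeta basis close partners borrow each other's basis functions, and that lowers both the complex and the transition state by a few kcal/mol against the separated molecules.

Next I turn to the method. I keep the structures and change the method alone: on the geometries optimised at B3LYP-D3(BJ)/def2-SVP, the saddle point's and those of the minima on both sides, the barrier in electronic energy above the separated molecules in the gas phase comes to 18.7 kcal/mol at B3LYP-D3(BJ)/def2-SVP, 21.4 kcal/mol at M06-2X/6-311+G(d,p), 24.4 kcal/mol at ωB97X-D/6-311+G(d,p), 22.8 kcal/mol at ωB97X-D/def2-SVP and 22.7 kcal/mol at ωB97M-V/def2-TZVP.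

Now I take each shift on its own. In electronic energy in the gas phase, the change from B3LYP-D3(BJ)/def2-SVP to M06-2X/6-311+G(d,p)//B3LYP-D3(BJ)/def2-SVP raises the barrier, counted from the separated molecules, by 2.7 kcal/mol. Next, in electronic energy in the gas phase, the change from B3LYP-D3(BJ)/def2-SVP to ωB97X-D/6-311+G(d,p)//B3LYP-D3(BJ)/def2-SVP raises the barrier, counted from the separated molecules, by 5.7 kcal/mol. Then, in electronic energy in the gas phase, the change from B3LYP-D3(BJ)/def2-SVP to ωB97X-D/def2-SVP//B3LYP-D3(BJ)/def2-SVP raises the barrier, counted from the separated molecules, by 4.1 kcal/mol.

For the medium I go through four continuum models, one at a time. To begin, the barrier, counted from the separated molecules, moves by 0.6 kcal/mol on the way from the gas phase into a conductor-like polarizable continuum model of toluene, at B3LYP-D3(BJ)/def2-SVP, in electronic energy: the two values count as about the same. Next, the barrier, counted from the separated molecules, rises by 1.8 kcal/mol on the way from the gas phase into the SMD (solvation model based on density) continuum model of toluene, at B3LYP-D3(BJ)/def2-SVP, in electronic energy. Then, the barrier, counted from the separated molecules, moves by 1.0 kcal/mol on the way from the gas phase into a conductor-like polarizable continuum model of acetonitrile, at B3LYP-D3(BJ)/def2-SVP, in electronic energy: the two values count as about the same. And the barrier, counted from the separated molecules, rises by 1.7 kcal/mol on the way from the gas phase into the SMD (solvation model based on density) continuum model of acetonitrile, at B3LYP-D3(BJ)/def2-SVP, in electronic energy.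

Where does the step lead? The step shows a reaction energy that comes to -102.5 kcal/mol in electronic energy between the minima at the two ends of the path at B3LYP-D3(BJ)/def2-SVP in the gas phase. The step has a reaction energy that comes to -105.6 kcal/mol in electronic energy between the minima at the two ends of the path at ωB97M-V/def2-TZVP//B3LYP-D3(BJ)/def2-SVP in the gas phase.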